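I look at the drawing: `n1c2c(n(S(C(C)C)(=O)=O)c1N)cc(cc2)/C(=C/[C:5]#[CH:9])c1cccc(c1)F.[N+:4](=[N:1]C1CCCCC1)=[N-:8]>>c1cc(F)cc(c1)/C(c1ccc2nc(n(c2c1)S(=O)(C(C)C)=O)N)=C\[c:5]1[n:8][n:4][n:1](C2CCCCC2)[cH:9]1`.

The forecaster thought that both new bonds should form in one transition state. It reasoned that the cost should come mainly from bending the azide and the alkyne out of their linear shapes. The forecaster argued that the gain in bonding should arrive late. The forecaster reasoned that the alkenyl group on C5 should stabilise the bent alkyne and bring the barrier down slightly. It judged the benzimidazole and fluorophenyl groups too remote to have much effect. The forecaster argued that dispersion between the two large partners should help too. It thought the cyclohexyl group would add some attraction, and it thought the contact near N1 would be mild. The forecaster concluded with one value for the barrier.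

I note that and turn to the bonds. The forecaster expected C9-N1 to be the shorter forming bond at the saddle point. It reasoned that C9 would be open to attack, with only hydrogen on it. It reasoned that bonding at C9 should place developing density on C5, where the vinyl group could delocalise it. It thought that C5 would be the more encumbered alkyne carbon. The forecaster expected C5-N8 to be the longer bond for that reason.

Now I fix what the drawing itself says.

The reaction is a cycloaddition of an azide to a terminal alkyne that gives the 1,4-triazole.

Two bonds form, C9-N1 and C5-N8. C9 bears hydrogen and C5 bears the alkenyl chain. N1 bears the cyclohexyl ring, and N8 is the terminal nitrogen of the azide. N4 sits between them. The product carries a new five-membered ring.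

Next, the height. I need the terms for it.

A neural network potential named OrbMol v2 provided the coordinates and energies. The potential imitates ωB97M-V/def2-TZVPD. Energies and geometries both carry a correction from a small network taught on similar steps at the potential's target DFT level. Energies are gas-phase electronic energy, measured from the separated molecules.

The climb comes out as a barrier of 18.4 kcal/mol. The blind guess of 19.0 kcal/mol for the barrier was 0.6 kcal/mol too high. A single starting conformer underlies the barrier.

For the whole step I write down a reaction energy of -75.2 kcal/mol, between the separated, relaxed molecules of the two sides.

Now the bonds. GFN2-xTB provided charges and Wiberg bond orders. The two new bonds show a C9-N1 bond order of 0.29 at the saddle and a C5-N8 bond order of 0.22.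

In the reactants C9-C5 is a triple bond, and N1-N4 and N4-N8 are both drawn as double bonds. The saddle point has a C9-C5 bond order of 2.51 at the saddle, an N1-N4 bond order of 1.46 and an N4-N8 bond order of 2.11.

I look at the product next. Its new ring has C9-N1 measuring 1.34 Å at the product end and a C5-N8 distance of 1.36 Å in the path's last minimum.

Back to the saddle point and its distances. The optimised structure shows C9-N1 measuring 2.06 Å in the transition structure. The forecast of 2.09 Å for C9-N1 lay 0.03 Å too long.

One bond remains. The calculation places it at a C5-N8 distance of 2.24 Å at the saddle point. The guess of 2.23 Å for C5-N8 lay 0.01 Å too short.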